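Bonds to make in `C=C[C:1]#[N+:8][O-:6].O=C1C=C(Cl)C(=O)[CH:5]=[CH:9]1>>C=C[C:1]1=[N:8][O:6][C@H:9]2C(=O)C=C(Cl)C(=O)[C@@H:5]12`: C1-C5 forms and O6-C9 forms, and none is drawn as breaking. One molecule is a nitrile oxide with a vinyl group on its carbon: C1 carries that vinyl group and a triple bond to N8, and N8, with a formal plus charge, is joined to O6, with a formal minus charge. The other is a chlorobenzoquinone, a ring of six carbons with two carbonyl groups opposite each other and one chlorine. Its reacting atoms are C5 and C9, joined by the ring double bond that does not carry the chlorine; each bears one hydrogen and has a carbonyl carbon next to it. The carbonyl carbon on C5 is bonded to the carbon that bears the chlorine, and the one on C9 to the ring's remaining hydrogen-bearing carbon. The new ring in the product has five atoms. C5-C9 drops to a single bond and C1-N8 is a double bond there, O6 is now a ring oxygen on N8 and C9, and C5 and C9 each belong to both rings.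

The numbers of 35 reactions of our own computing, each, as drawn, a 1,3-dipolar cycloaddition of a nitrile oxide to an alkene, stand together on a card (a summary in numbers, counted over reactions of one class) of this reaction's class; they all pair a nitrile oxide with a 2-substituted 1,4-benzoquinone; their size: 14 to 18 non-hydrogen atoms in all. All energies here are electronic, at ωB97M-V/def2-TZVP//B3LYP-D3(BJ)/def2-SVP in the gas phase, and a barrier is measured from the separated molecules. The barriers on the card centre on a median of 8.8 kcal/mol and, for eight of ten, stay between 6.0 kcal/mol and 11.1 kcal/mol. With each member left out in turn, the median of the others misses its barrier by 1.9 kcal/mol on the mean and comes within two kcal/mol for 57% of them. For this reaction the estimate, the median of the other members, is 8.7 kcal/mol. Computed, this reaction's barrier comes to 8.9 kcal/mol. Of the card's barriers eight in ten fill a range, and this one lies inside it. Estimate and calculation lie 0.2 kcal/mol apart, the estimate too low; on the mean the card errs by 1.9 kcal/mol, so this miss is the smaller. At the saddle point, in eight of ten of the card's reactions C1-C5 measures between 2.09 Å and 2.20 Å; the card's estimate is 2.14 Å, the calculated length 2.15 Å; in eight of ten of the card's reactions O6-C9 measures between 2.16 Å and 2.37 Å; the card's estimate is 2.26 Å, the calculated length 2.23 Å.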